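Faced with `C=C/[C:5](CCC)=[CH:1]\[CH:7]=[CH:4]/[CH3:3]>>C=C[C@@H:5](CCC)/[CH:1]=[CH:7]\[CH:4]=[CH2:3]`, the forecaster pictured H3 bridging the two ends of the chain C3, C4, C7, C1, C5 at the transition state. As drawn, from left to right, this step is a [1,5]-sigmatropic hydrogen shift.

The drawing itself settles several things. H3 starts on C3, the methyl carbon at one end of the chain, and finishes on C5, which also bears a propyl group and a vinyl group. H3-C3 breaks and H3-C5 forms. Along the chain, C1-C5 drops to a single bond, C7-C1 rises to a double bond, C4-C7 drops to a single bond and C3-C4 rises to a double bond. The reactant carries three carbon-carbon double bonds in one conjugated run: the vinyl group, C1-C5 and C4-C7. The product also has three, but only C7-C1 and C3-C4 stand in conjugation, and the vinyl group is attached to that diene through the tetrahedral carbon C5.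

The forecaster reasoned that the cis arrangement of C3 across C4-C7 would bring C3 and C5 close enough for the hydrogen to pass between them. It judged that turning the planar C5 into a tetrahedral centre would add cost. The forecaster argued that the step would also give up conjugation on going from a triene to a diene with an isolated vinyl group. It concluded that the product should lie above the reactant. The forecaster pictured both partial bonds to hydrogen as stretched at the saddle point, and it expected H3-C5 to be slightly longer than H3-C3. The forecaster judged the transition state to be central. For the barrier, the forecaster thought that a hydrogen shared between two carbons would find little charge stabilisation, and it reasoned that this would weigh on the climb. It expected the propyl and vinyl groups to give only minor stabilisation of the delocalised transition state.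

The calculation can now be followed along the moving hydrogen. The shift begins from an H3-C3 distance of 1.10 Å at the reactant end of the path. The optimised saddle structure has an H3-C3 distance of 1.43 Å at the transition state. The forecast of 1.42 Å for H3-C3 is 0.01 Å shorter than the calculated value and counts as a hit. On the receiving side, C5 ends up with an H3-C5 distance of 1.11 Å at the product end of the path, and the saddle structure carries an H3-C5 distance of 1.47 Å at the transition state. The forecast of 1.48 Å for H3-C5 is 0.01 Å longer than the calculated value and counts as a hit.

Distances describe the geometry alone. For the bonding itself a second measure is needed, and charges are IAO charges and bond orders are Wiberg bond orders in the IAO basis, at B3LYP-D3(BJ)/def2-SVP. The moving hydrogen carries an H3-C5 bond order of 0.42 at the transition state and an H3-C3 bond order of 0.47. The carbon chain shares in the change, with a C3-C4 bond order of 1.43 and a C7-C1 bond order of 1.54. The other two chain bonds stand at a C4-C7 bond order of 1.38 and a C1-C5 bond order of 1.26.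

What remains for the structure is the question of how far the reaction has gone at the saddle point. H3-C5 has made 47% of its change in bond order, and H3-C3 has made 52% of its change in bond order. The two forming and breaking bonds have made 49% of their change in bond order on average, with a synchronicity of 0.95 at the transition state. Along the path the bonds change in one stage, and along the path H3-C3 and H3-C5 change together. The blind forecast that the transition state would be central holds: the saddle point is central.

The energies come next. Here the level is ωB97M-V/def2-TZVP//B3LYP-D3(BJ)/def2-SVP in the gas phase, energies are told in electronic energy and a barrier is measured from the reactant at its lowest located minimum, save where something else is named. The overall step comes out with a reaction energy of 5.8 kcal/mol in electronic energy between the reactant and the product, each at its lowest located minimum at ωB97M-V/def2-TZVP//B3LYP-D3(BJ)/def2-SVP in the gas phase. The climb to the saddle point comes out as a barrier of 43.8 kcal/mol in electronic energy above the reactant at its lowest located minimum at ωB97M-V/def2-TZVP//B3LYP-D3(BJ)/def2-SVP in the gas phase. The blind forecast of 36.0 kcal/mol for the barrier in electronic energy above the reactant at its lowest located minimum at ωB97M-V/def2-TZVP//B3LYP-D3(BJ)/def2-SVP in the gas phase lies 7.8 kcal/mol under the calculated value.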